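`[BH3-:6][NH3+:7].C/[N:1]=[CH:4]/c1cccc(C#N)c1>>[BH2:6][NH2:7].C[NH:1][CH2:4]c1cccc(C#N)c1`

`[BH3-:6][NH3+:7].C/[CH:4]=[N:1]/C>>[BH2:6][NH2:7].C[CH2:4][NH:1]C`

The two reactions drawn here belong to one class: read from left to right, each is a transfer of two hydrogens from an amine borane to an imine.

The 3-cyanophenyl member and the methyl member start from one hydrogen source, the amine borane, in which boron B6 is bound to nitrogen N7. Among its three hydrogens N7 carries H7, and among its three B6 carries H6. The second molecule in each member is an imine with a double bond between N1 and C4, where N1 bears a methyl group and C4 bears one hydrogen. The bond changes are shared as well: H7 passes from N7 to N1, and H6 passes from B6 to C4. The bonds H7-N1 and H6-C4 form, the bonds H7-N7 and B6-H6 break, and C4-N1 drops to a single bond.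

The one group that differs stands directly on C4, an atom that gains a bond to the former H6. In the 3-cyanophenyl member, C4 carries a benzene ring, whose cyano group sits at the meta position, further off from the reacting atoms. In the methyl member, C4 carries a methyl group. Both members give aminoborane, with two hydrogens left on B6 and two on N7. Each also gives a secondary amine, with the former H7 on N1 and the former H6 on C4. In the methyl member's amine, C4 and its methyl group make up an ethyl group on N1.

No structure is optimised anew for the other kind of energy: geometries and harmonic frequencies are those of B3LYP-D3(BJ)/def2-SVP; all barriers here come from one level, B3LYP-D3(BJ)/def2-SVP, in the gas phase; a gap is called only where it is larger than 1.0 kcal/mol; for either member a barrier is the height above the separated molecules; for the free energies every molecule counts as an ideal gas at 1 atm and 298.15 K; from two separated molecules a barrier in free energy also counts the free motion that is lost when the two move as one at the saddle point, which the electronic energy leaves out.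

For the 3-cyanophenyl member the barrier in electronic energy is 6.6 kcal/mol, for the methyl member it is 5.2 kcal/mol; between the two lies a gap of 1.4 kcal/mol, the methyl member being the lower.

The 3-cyanophenyl member's barrier stands at 15.8 kcal/mol and the methyl member's at 14.9 kcal/mol in free energy: the two lie 0.9 kcal/mol apart, too close to call.

The barriers move by +9.2 kcal/mol for the 3-cyanophenyl member and by +9.7 kcal/mol for the methyl member between electronic energy and free energy; the gap, the methyl member's barrier less the 3-cyanophenyl member's, goes from -1.4 kcal/mol to -0.9 kcal/mol: a move of 0.5 kcal/mol.

Across 78 counted pairs of 80 reactions in this class, the same change of the kind of energy moves a barrier by 10.5 kcal/mol in the median and a pair's gap by 0.6 kcal/mol, sizes without sign; eight of ten gaps move by 1.1 kcal/mol or less; the order that is called in electronic energy, in 46 pairs, stands in free energy in 34, is turned round in none and is too close to call in 12; this pair is one of those counted.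

Where a further pair of the class comes in, the estimate of the gap in free energy is the gap in electronic energy, to within 1.1 kcal/mol in eight cases of ten; a single barrier is another matter: its median move, 10.5 kcal/mol, is at least twice the gap's, 0.6 kcal/mol; none of these numbers says how accurate the harmonic treatment is.

Here the gap moves by 0.5 kcal/mol, which is within the allowance of 1.1 kcal/mol; the pair's order, called in electronic energy, comes too close to call in free energy.

How often such an estimate holds was counted on some computed cases of the class; for further cases it may hold less often.

Outside that comparison, on the same geometries, the more reliable ωB97M-V/def2-TZVP gives electronic barriers of 13.7 kcal/mol for the 3-cyanophenyl member and 12.7 kcal/mol for the methyl member.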